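How high is the barrier when this palladium alkyl hands a hydrogen to its metal? The step looks like this: `[Pd+:4]<-1(<-[P:2](C(C)C)(C(C)C)CC[P:3]1(C(C)C)C(C)C)[C@@H:1]([CH2:5]c1c(F)c(Cl)c(F)c(c1)-n1c(nc(-c2c(cccc2F)F)s1)=O)C(OC)=O>>[PdH+:4]<-1<-2(<-[CH:1](C(OC)=O)=[CH:5]2c2cc(c(c(c2F)Cl)F)-n2sc(nc2=O)-c2c(F)cccc2F)<-[P:2](C(C)C)(CC[P:3]1(C(C)C)C(C)C)C(C)C`

What happens here is the loss of a beta hydrogen from a cationic palladium alkyl to the metal. An arrow in the drawing shows a ligand atom that lends electrons to the metal, and arrows from neighbouring carbons stand together for one side-on hold. The energies and coordinates come from a neural network potential, OrbMol v2. At the start Pd4 holds bis(diisopropylphosphino)ethane. C1 carries a methyl ester and C5 carries a benzene ring with two fluorines and a chlorine; that ring also bears a five-membered ring of sulfur, two nitrogens and two carbons, one of them a carbonyl, and this ring carries a difluorophenyl group. The system is a cation with one charge, taken without a counterion. This is a single step of the cycle, from a complex taken as already formed. In the drawing Pd4-H5 forms while C5-H5 breaks; C5 joins Pd4 as part of the bound alkene. At the start H5 and C5 are held by Pd4 in an agostic contact that is not drawn.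

A forecaster saw the drawing, the kind of step and a note on the starting form, and no number. It reasoned that the cationic metal already held the C5-H5 bond hard from the side, with much of the bond-breaking work done, leaving H5 only a short slide onto Pd4 and a small barrier. It judged the chelating diphosphine a rigid frame whose demands stayed the same along the path, but it thought H5 landing opposite P3 was a poor arrangement, setting two strong donors across the metal from each other, and that this pushed the end and the barrier up a little. It reckoned the electron-poor aryl on C5 made the hydrogen less hydride-like, which hindered the transfer slightly. It saw the alkene as a weak donor to the cation but a fair acceptor, able to take electrons back from the hydride-rich metal, and it counted the alkene's conjugation with ester and aryl as a help, placing the end only modestly uphill. With the end uphill and the path flat, it called the saddle point late, with Pd4-H5 almost at its final length and C5-H5 well stretched.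

Now for what the calculation found. OrbMol v2 approximates ωB97M-V/def2-TZVPD; a small network taught at that level on like steps corrected its electronic energies. Zero-point energy is missing from the electronic energies, and a hydrogen moves in this step. Barriers start from the starting form, in gas-phase electronic energy. The calculation returns a 7.9 kcal/mol barrier. The path began from a single initial conformer. On the barrier the forecaster said 5.0 kcal/mol, which is 2.9 kcal/mol too low. The end lies 6.3 kcal/mol above the start. For the end minus the start the forecast came to 3.5 kcal/mol, 2.8 kcal/mol too low. One barrier of the step, forward or back, lies near the method's error.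

Then the atoms, beginning with the hydrogen in motion. C5-H5 passes from 1.17 Å at the outset to 1.77 Å at the top. The forecast of 1.50 Å for C5-H5 at the saddle point ended up 0.27 Å too short. Pd4-H5 moves from 1.57 Å at the top to 1.57 Å at the finish. On Pd4-H5 in the transition state the forecaster gave 1.62 Å, which is 0.05 Å too long. The rest of the frame follows. At the outset Pd4-C5 is 2.33 Å, at the top 2.27 Å. At the outset Pd4-C1 is 2.06 Å, at the top 2.18 Å, at the finish 2.29 Å. At the outset C1-C5 is 1.51 Å, at the top 1.41 Å, at the finish 1.37 Å. The bound alkene ends with its two groups on one side of the double bond. At the outset Pd4-P2 is 2.34 Å, at the top 2.28 Å, at the finish 2.24 Å. At the top Pd4-P3 comes to 2.35 Å; it is 2.27 Å at the outset and 2.37 Å at the finish. On Pd4, C1 lies opposite P2 at the start and the former H5 opposite P3 at the end, and no rearranged form was computed.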